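Student: How does this sulfur ring come open, and how high is the climb?

Tutor: Let us begin with the drawing: `C[C:2]1(C)[CH:9]=[C:3](c2c(F)c(F)c(F)c(F)c2F)[CH:4]=[CH:6][S:7]1>>C[C:2](C)=[CH:9]/[C:3](c1c(F)c(F)c(F)c(F)c1F)=[CH:4]\[CH:6]=[S:7]`. Two methyl groups sit on C2, the saturated ring carbon, and C2 is bonded to S7 on one side and to C9 on the other. The pentafluorophenyl group sits on C3, right next to C9. Read the ring round from C2: C9, then C3, C4, C6, S7, and back to C2. C9, C4 and C6 each carry one hydrogen. Now compare the two sides of the arrow. S7-C2 breaks. C2-C9 rises to a double bond. C3-C4 rises to a double bond, and S7-C6 rises to a double bond. C9-C3 drops to a single bond, and C4-C6 drops to a single bond.

As drawn, from left to right, this step is a six-electron ring opening of a 2H-thiopyran, in which the bond from sulfur to the saturated ring carbon breaks, to an open-chain thiocarbonyl compound with a cis middle double bond.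

Here is what a forecaster expected from the structures alone. The forecaster reasoned that the electrons would flow around the ring in one motion. It expected a single transition state on a path running in one stage. The forecaster argued that a carbon-sulfur double bond would be a weak pi bond. It expected the ring opening to be clearly endothermic. The forecaster concluded that the saddle point should resemble the product and that the transition state should be late. The forecaster reasoned that sulfur in place of oxygen would raise the cost. It expected the two methyl groups and the pentafluorophenyl group to pull the barrier back down somewhat. The forecaster guessed a single figure for the barrier from these opposing pulls.

Now let us walk the path with the calculation in hand. The level is B3LYP-D3(BJ)/def2-SVP in the gas phase and the energies are given in electronic energy, unless something else is named; a barrier is counted from the minimum at the reactant end of the path. The bond orders are of Wiberg's kind, in the IAO basis.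

Keep your eye on the breaking bond, S7-C2: 49% into the stretch of the path in which the bonds change, the electronic energy at B3LYP-D3(BJ)/def2-SVP in the gas phase stands at 21.8 kcal/mol above the minimum at the reactant end of the path; S7-C2 is 2.47 Å long (bond order 0.48).

Where does the transition state lie? The transition state lies at 67% of the stretch of the path in which the bonds change.

How high is that point? One figure is a barrier of 31.7 kcal/mol in electronic energy above the minimum at the reactant end of the path at ωB97M-V/def2-TZVP//B3LYP-D3(BJ)/def2-SVP in the gas phase. The path's own figure is a barrier of 23.3 kcal/mol in electronic energy above the minimum at the reactant end of the path at B3LYP-D3(BJ)/def2-SVP in the gas phase. The blind forecast of 31.0 kcal/mol for the barrier in electronic energy above the minimum at the reactant end of the path at B3LYP-D3(BJ)/def2-SVP in the gas phase came out 7.7 kcal/mol too high.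

On the position of the saddle point, the blind forecast that the transition state would be late holds: judged by how far the bond change has come at the transition state, 74% (under 40% early, over 60% late), the transition state is late; the per cent of the stretch says where it lies on the way, which is another measure.

And the shape of the whole path? The blind forecast that the path would run in one stage does not hold: the path runs in two stages through a single transition state, with no minimum between them.

Go back to the atoms S7 and C2: 74% into the stretch of the path in which the bonds change, the electronic energy at B3LYP-D3(BJ)/def2-SVP in the gas phase stands at 23.0 kcal/mol above the minimum at the reactant end of the path; S7-C2 is 2.72 Å long (bond order 0.20). At 74% of that stretch the path is not yet at its end: the energy there lies 4.0 kcal/mol above the minimum at the product end of the path. The calculation gives a reaction energy in electronic energy between the minima at the two ends of the path at B3LYP-D3(BJ)/def2-SVP in the gas phase that comes to 19.0 kcal/mol.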